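I look at the drawing before anything else. Here is the step: `Br[C:5]#[N+:1][O-:9].C/[CH:2]=[CH:4]\c1cccc(C(F)(F)F)c1>>C[C@@H:2]1[C:5](Br)=[N:1][O:9][C@@H:4]1c1cccc(C(F)(F)F)c1`. C5 carries a bromine and is bound to N1. N1 is bound to O9, which bears the negative charge. On the other partner, C2 carries a methyl group. C4 carries a benzene ring, and that ring has a trifluoromethyl group meta to the point of attachment. The methyl group and the ring stand cis across the double bond C2-C4.

Now the changes. Two bonds form, C5-C2 and O9-C4. C2-C4 drops to a single bond. C5-N1 is drawn triple on one side and double on the other. The product holds a five-membered ring of C2, C5, N1, O9 and C4.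

The step drawn here, read from left to right, is a 1,3-dipolar cycloaddition of a nitrile oxide to an alkene.

The forecaster reasoned that the ring would help carry a partial positive charge at C4. It thought that the trifluoromethyl group would weaken that help and raise the barrier. It reasoned that the bromine would make the dipole more electrophilic and offset part of that rise. The forecaster judged that substitution on both reacting carbons of a cis alkene would raise the barrier further. The forecaster argued that trading a pi bond and the triple bond for two sigma bonds and a double bond would release energy. It expected substitution on both saturated ring carbons and lost conjugation of the ring to take back part of that release.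

I need numbers now, and I fix the convention: the level is ωB97M-V/def2-TZVP//B3LYP-D3(BJ)/def2-SVP in the gas phase, the energies are given in electronic energy and a barrier is counted from the complex of the two partners, unless something else is named. The calculation arrives at a 17.6 kcal/mol barrier at ωB97M-V/def2-TZVP//B3LYP-D3(BJ)/def2-SVP in the gas phase, in electronic energy, above the complex of the two partners. On the height of the climb: the blind forecast of 14.0 kcal/mol for the barrier in electronic energy above the complex of the two partners at ωB97M-V/def2-TZVP//B3LYP-D3(BJ)/def2-SVP in the gas phase was 3.6 kcal/mol too low.

I walk through the kinds of energy, one at a time. The vibrational ground state comes in, and I write down a 17.4 kcal/mol barrier at ωB97M-V/def2-TZVP//B3LYP-D3(BJ)/def2-SVP in the gas phase, in electronic energy with zero-point energy, above the complex of the two partners.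

The enthalpy of activation is the heat taken up at constant pressure in going from the starting point to the saddle point. For this saddle point I note a 16.5 kcal/mol barrier at ωB97M-V/def2-TZVP//B3LYP-D3(BJ)/def2-SVP in the gas phase, in enthalpy, above the complex of the two partners.

The next kind brings me to an 18.9 kcal/mol barrier at ωB97M-V/def2-TZVP//B3LYP-D3(BJ)/def2-SVP in the gas phase, in free energy (harmonic, 1 atm), above the complex of the two partners. A second treatment of the low modes gives me an 18.3 kcal/mol barrier at ωB97M-V/def2-TZVP//B3LYP-D3(BJ)/def2-SVP in the gas phase, in free energy (low modes after Grimme, 1 atm), above the complex of the two partners. For the standard state I return to the first treatment and find an 18.9 kcal/mol barrier at ωB97M-V/def2-TZVP//B3LYP-D3(BJ)/def2-SVP in the gas phase, in free energy (harmonic, 1 M), above the complex of the two partners. The second treatment there gives an 18.3 kcal/mol barrier at ωB97M-V/def2-TZVP//B3LYP-D3(BJ)/def2-SVP in the gas phase, in free energy (low modes after Grimme, 1 M), above the complex of the two partners.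

I turn to the method and leave the structures alone. Keeping the structures of the saddle point and of the minima on both sides as B3LYP-D3(BJ)/def2-SVP gave them, the barrier in electronic energy above the complex of the two partners in the gas phase is 14.4 kcal/mol at B3LYP-D3(BJ)/def2-SVP, 20.3 kcal/mol at M06-2X/def2-TZVP, 18.3 kcal/mol at ωB97X-D/def2-SVP and 17.6 kcal/mol at ωB97M-V/def2-TZVP. I measure two of these against the method that built the geometry. Set against B3LYP-D3(BJ)/def2-SVP, M06-2X/def2-TZVP//B3LYP-D3(BJ)/def2-SVP raises the barrier, counted from the complex of the two partners, by 5.9 kcal/mol; both barriers are in electronic energy in the gas phase. Set against B3LYP-D3(BJ)/def2-SVP, ωB97X-D/def2-SVP//B3LYP-D3(BJ)/def2-SVP raises the barrier, counted from the complex of the two partners, by 3.9 kcal/mol; both barriers are in electronic energy in the gas phase.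

Last, I ask where the step leads. The step has a reaction energy of -51.1 kcal/mol at ωB97M-V/def2-TZVP//B3LYP-D3(BJ)/def2-SVP in the gas phase, in electronic energy, between the minima at the two ends of the path. The blind forecast of -40.0 kcal/mol for the reaction energy in electronic energy between the minima at the two ends of the path at ωB97M-V/def2-TZVP//B3LYP-D3(BJ)/def2-SVP in the gas phase was 11.1 kcal/mol too high. The same step also has a reaction energy of -40.7 kcal/mol at B3LYP-D3(BJ)/def2-SVP in the gas phase, in electronic energy, between the minima at the two ends of the path.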